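The bonds to be made and broken in the reaction `C/C=[C:3](O)\[C:4]([OH:8])=[CH:1]/N>>[H]/[O+:8]=[C-:4]/[CH:1](N)/[C:3](O)=C\C` are these: C3-C1 forms and C4-C3 breaks. In this step, as in every member of its class, a carbon-carbon bond forms, a carbon-carbon bond breaks, a carbon-oxygen single bond becomes a double bond and a carbon-carbon double bond becomes a single bond; the members are steps that start from one molecule, all from a public data set and recomputed here. The sorting looks at the changing bonds and at which of them share an atom, at nothing beyond in the molecule; the members hold up to 10 non-hydrogen atoms.

The reactant is a neutral open-chain diene with five carbons in its chain. The chain starts at a methyl group on a carbon that is double-bonded to C3. C3 bears a hydroxyl group and is joined by a single bond to C4. C4 bears the hydroxyl oxygen O8 and is double-bonded to C1, the end of the chain, which carries one hydrogen and an amino group. The bond C4-C3 is the single bond between the two double bonds of the diene, and C1 and C3 are the two carbon neighbours of C4. The new bond joins these neighbours, so the substituent built on C3 changes its point of attachment from C4 to C1. At the saddle point C1, C3 and C4 form a three-membered ring, and O8 lies outside it. C4-C1 drops to a single bond, and C4-O8 rises to a double bond. In the product, C1 bears four single bonds, to hydrogen, the amino group, C3 and C4. C4 is now the chain end, bonded to C1 and O8, with a formal negative charge, and O8, bonded to hydrogen, has a formal positive charge.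

The two barriers are taken from the minimum at the reactant end of the path; one level serves throughout, B3LYP-D3(BJ)/def2-SVP in the gas phase, for geometries and harmonic frequencies too; in this class one molecule passes through the saddle point. Zero-point energy is what a molecule's vibrations keep at absolute zero; a barrier takes in its change from starting point to saddle point. With zero-point energy the barrier of this step reads 58.3 kcal/mol, in electronic energy 59.8 kcal/mol: they differ by the correction, -1.5 kcal/mol. In the 65 steps counted for this class the median correction is -1.9 kcal/mol, four in five from -2.5 kcal/mol to -1.4 kcal/mol; this step's correction lies inside that range. The rule to carry over: electronic barrier less 1.9 kcal/mol gives the barrier with zero-point energy, within 0.6 kcal/mol for at least four in five counted steps. 59.8 kcal/mol less 1.9 kcal/mol leaves 57.9 kcal/mol; computed: 58.3 kcal/mol; the gap, 0.4 kcal/mol, lies inside the margin.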